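Student: What has to happen for `C#C` and `C=C(C)C(C)=O` to give `C#CC(C)=O` and `C=CC` in one step?

Tutor: Read the drawn structures before anything else. In `C=[C:1](C)[C:2](C)=O`, C1 is an alkene carbon. It carries a methyl group, a double bond to a methylene end, and a single bond to C2. C2 is the carbonyl carbon of an acetyl group, so it holds a doubly bonded oxygen and a methyl group of its own. In `C#[CH:4]`, C4 is an alkyne carbon and H4 is the hydrogen on it.

Now set the products beside the reactants. In `C#[C:4][C:2](C)=O` the acetyl group sits on the alkyne carbon, so C2-C4 forms and C2-C1 breaks. In `C=[CH:1]C` the alkene carbon holds the hydrogen, so C1-H4 forms and C4-H4 breaks. Two bonds form and two break, and the acetyl group and the hydrogen have exchanged partners. The reacting atoms C1, C2, C4 and H4 make a ring of four atoms at the transition state.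

That leaves questions which the drawings cannot answer. How long are the four bonds at the saddle point? How far has each one changed there? How high is the barrier?

The saddle point and the energies are the RGD1 data set's: electronic energies at B3LYP-D3/TZVP in the gas phase, each side as the set optimised it, each molecule on its own. The set assigned the saddle point to this reaction with a trained classifier and reports no path followed from it at a DFT level. Bond orders (Wiberg, IAO basis) and IAO charges are ours, at B3LYP-D3(BJ)/def2-SVP on the set's geometries.

The optimised saddle point has lengths of 1.28 Å for C1-H4 and 2.10 Å for C2-C4 and 1.52 Å for C4-H4 and 1.96 Å for C2-C1 at the transition state. On the bonds to C4, the calculation finds that at the transition state, C2-C4 is less advanced than C4-H4. In shares of the change: C4-H4 has made 71% of its change in bond order at the transition state, and C2-C4 has made 32% of its change in bond order. The hydrogen can be asked about in the same manner, and here at the transition state, C1-H4 is less advanced than C4-H4. For the two bonds at the carbonyl carbon, at the transition state, C2-C1 is further along than C2-C4. Does the saddle point look like one side or the other? Averaged over the ring, the four forming and breaking bonds have made 52% of their change in bond order on average at the transition state, and the transition state is central.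

Now the energies. The four-atom ring comes with a barrier above the separate reactants that comes to 81.6 kcal/mol. Comparing the two sides yields a reaction energy that comes to 2.6 kcal/mol. For the way back, the computed figure is a reverse barrier above the separate products that comes to 79.0 kcal/mol.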